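`C[CH:9]=[N+:8]=[N-:4].CS[C:3]#[C:2]C>>CS[C:3]1=[C:2](C)[C@@H:9](C)[N:8]=[N:4]1`

`CN(C)C(=O)[CH:9]=[N+:8]=[N-:4].CS[C:3]#[C:2]C>>CS[C:3]1=[C:2](C)[C@H:9](C(=O)N(C)C)[N:8]=[N:4]1`

The two reactions drawn here belong to one class: read from left to right, each is a 1,3-dipolar cycloaddition of a diazo compound to an alkyne.

Constant across both: the alkyne partner, with C3 triple-bonded to C2, a methylsulfanyl group on C3 and a methyl group on C2. Also constant: the diazo unit of the other partner, a chain of C9, N8 and N4, with a formal positive charge on N8, a formal negative charge on N4 and one hydrogen on C9. In the methyl member that partner is diazoethane. In the dimethylcarbamoyl member it is a diazoacetamide with two methyl groups on the amide nitrogen. In both reactions two bonds form: C9-C2 and N4-C3. No bond breaks as drawn. C9-N8 drops to a single bond, and C2-C3 is drawn triple in the alkyne and double in the product. The one group that changes is the group on C9: methyl in one member, dimethylcarbamoyl in the other. It sits directly on a reacting atom: C9 is one end of the new bond C9-C2. Each product is a five-membered ring of C2, C3, N4, N8 and C9. C9 is its one saturated ring atom, a stereocentre holding a hydrogen and the varied group.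

Electronic energy and the gas phase hold for every barrier here; the zero of both barriers is the separated molecules; each structure is the one optimised at B3LYP-D3(BJ)/def2-SVP, whatever the level of its energy; at 1.0 kcal/mol or less a gap counts as too close to call.

For the methyl member the barrier at B3LYP-D3(BJ)/def2-SVP is 11.4 kcal/mol, for the dimethylcarbamoyl member it is 14.8 kcal/mol, a gap of 3.4 kcal/mol with the methyl member as the lower.

At ωB97M-V/def2-TZVP one finds a barrier of 14.4 kcal/mol for the methyl member and of 19.5 kcal/mol for the dimethylcarbamoyl member; between the two lies a gap of 5.1 kcal/mol, the methyl member being the lower.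

The barriers move by +3.0 kcal/mol for the methyl member and by +4.7 kcal/mol for the dimethylcarbamoyl member between B3LYP-D3(BJ)/def2-SVP and ωB97M-V/def2-TZVP; with its sign, as the dimethylcarbamoyl member's barrier less the methyl member's, the gap reads +3.4 kcal/mol and then +5.1 kcal/mol: a move of 1.7 kcal/mol.

Across 327 counted pairs of 313 reactions in this class, the sizes of the moves have these medians: 3.5 kcal/mol for a barrier, 0.4 kcal/mol for a gap; for eight of ten gaps the move is 1.1 kcal/mol or less; 226 of the pairs have a gap that is called at B3LYP-D3(BJ)/def2-SVP: at ωB97M-V/def2-TZVP the order is kept in 209 of these, turned round in 4 and too close to call in 13; this pair is among those counted.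

When a further pair of the class is taken up, the gap at B3LYP-D3(BJ)/def2-SVP stands for the gap at ωB97M-V/def2-TZVP, give or take 1.1 kcal/mol in eight cases of ten; against a gap's 0.4 kcal/mol, a barrier's own median move is 3.5 kcal/mol: twice as much or more; what is counted is how the change of level carries through a pair, not the error of either level.

With 1.7 kcal/mol, the move of this pair's gap lies beyond the 1.1 kcal/mol that eight of ten keep; the methyl member has the lower barrier at B3LYP-D3(BJ)/def2-SVP and at ωB97M-V/def2-TZVP alike: the order holds.

How often such an estimate holds was counted on some computed cases of the class; for further cases it may hold less often.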